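`F[C:2]([CH:5]=[CH2:7])=[CH2:4].O=C1C=CC(=O)[CH:10]=[C:3]1F`
`F[C:2]([CH:5]=[CH2:7])=[CH2:4].O=C1C=C(F)C(=O)[CH:11]=[CH:9]1`

Student: The same diene and the same fluorinated quinone give eight computed paths; what sets them apart, and how high is each barrier?

Tutor: Begin with what all eight share. The diene is `F[C:2]([CH:5]=[CH2:7])=[CH2:4]`, with fluorine on C2 and two methylene ends, C4 and C7. The partner is `O=C1C=CC(=O)C(F)=C1`, a six-membered ring with two carbonyl groups and two ring double bonds. In every path the two methylene ends each bond to one carbon of one ring double bond, C5-C2 rises to a double bond, and C7-C5, C2-C4 and the reacting ring double bond each drop to a single bond. The reacting atoms form a ring of six atoms at each transition state.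

Now the fork, which has three branches. One branch is the choice of ring double bond: the one that carries fluorine, C10-C3, or the one with two hydrogens, C11-C9. Another is the orientation, meaning which methylene end meets which carbon. The third is the endo or exo shape. Paths 7 and 8 form C7-C10 and C4-C3, path 7 endo and path 8 exo, as in `F[C:2]([CH:5]=[CH2:7])=[CH2:4].O=C1C=CC(=O)[CH:10]=[C:3]1F>>O=C1C=CC(=O)[C@H:10]2[CH2:7][CH:5]=[C:2](F)[CH2:4][C@@:3]12F`. Paths 5 and 6 turn the diene round and form C7-C3 and C4-C10, path 5 endo and path 6 exo. Paths 3 and 4 form C7-C11 and C4-C9, path 3 endo and path 4 exo. Paths 1 and 2 form C7-C9 and C4-C11, path 1 endo and path 2 exo. The open questions are these: how long are the two new bonds at each saddle point, how far have they come, and how high is each barrier?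

Take the lengths in turn. On the fluorinated double bond, C4-C3 at the transition state of path 7, 2.28 Å, is longer than C7-C10, 2.15 Å. For its exo partner, C7-C10 at the transition state of path 8, 2.25 Å, and C4-C3, 2.23 Å, are about the same. With the diene turned round, C4-C10 at the transition state of path 5, 2.14 Å, is shorter than C7-C3, 2.30 Å, and in the exo shape C4-C10 at the transition state of path 6, 2.20 Å, is shorter than C7-C3, 2.28 Å. On the double bond with two hydrogens, C4-C9 at the transition state of path 3, 2.19 Å, is shorter than C7-C11, 2.30 Å, and C4-C9 at the transition state of path 4, 2.19 Å, is shorter than C7-C11, 2.32 Å. In the remaining orientation, C7-C9 at the transition state of path 1, 2.21 Å, is shorter than C4-C11, 2.27 Å, while C7-C9 at the transition state of path 2, 2.25 Å, and C4-C11, 2.26 Å, are about the same.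

How far have the bonds come? A word on the measure: by bond order is meant the Wiberg bond order in the IAO basis, at B3LYP-D3(BJ)/def2-SVP. For the endo shape of the pair just named, C7-C9 and C4-C11 are about equally far along at the transition state of path 1, and the optimised structure has a synchronicity of 0.97 at the transition state of path 1. Likewise C7-C9 and C4-C11 are about equally far along at the transition state of path 2. Path 5 shows a synchronicity of 0.85 at the transition state of path 5, and path 3 shows a synchronicity of 0.89 at the transition state of path 3. As for the place of the saddle points along the way, the transition state is early in all eight paths.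

Now the energies, and their convention comes with them: what follows is electronic energy at ωB97M-V/def2-TZVP on geometries from B3LYP-D3(BJ)/def2-SVP in the gas phase wherever nothing else is named, with each barrier counted from the separated molecules. All eight barriers can be set in a row, in rising order of the barrier in electronic energy above the separated molecules at ωB97M-V/def2-TZVP//B3LYP-D3(BJ)/def2-SVP in the gas phase: path 3, 14.5 kcal/mol, and path 1, 14.7 kcal/mol, about the same; path 7, 16.5 kcal/mol, and path 4, 17.1 kcal/mol, and path 2, 17.3 kcal/mol, and path 5, 17.3 kcal/mol, about the same; path 8, 18.8 kcal/mol, and path 6, 19.5 kcal/mol, about the same. Across the eight, the calculation finds a range of 5.0 kcal/mol between the lowest and the highest value of the barrier in electronic energy above the separated molecules at ωB97M-V/def2-TZVP//B3LYP-D3(BJ)/def2-SVP in the gas phase in the series. What about the products? The reaction energies stand in rising order of the reaction energy in electronic energy between the separate, relaxed molecules of the two sides at ωB97M-V/def2-TZVP//B3LYP-D3(BJ)/def2-SVP in the gas phase: path 5, -45.9 kcal/mol, and path 6, -45.9 kcal/mol, and path 7, -45.5 kcal/mol, and path 8, -45.5 kcal/mol, and path 3, -45.1 kcal/mol, and path 4, -45.1 kcal/mol, and path 1, -44.9 kcal/mol, and path 2, -44.9 kcal/mol, about the same.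

That leaves the two endo paths on the double bond with two hydrogens. Computed side by side, the barrier in electronic energy above the separated molecules at ωB97M-V/def2-TZVP//B3LYP-D3(BJ)/def2-SVP in the gas phase of path 1 and that of path 3 lie 0.2 kcal/mol apart, which counts as about the same. On the verdict, path 3 and path 1 lie too close to name a winner.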